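A: Start with `CC[C:7](=[O:9])[C@@:8]([O-:2])([O:3]C)[CH:5]1CC1`. C8 carries O2 with its negative charge, the methoxy oxygen O3 and the cyclopropyl ring, attached through its ring carbon C5. Next to it stands C7, a ketone carbon with O9 and an ethyl group.

B: And the whole step as drawn?

A: `CC[C:7](=[O:9])[C@@:8]([O-:2])([O:3]C)[CH:5]1CC1>>CC[C@:7]([O-:9])([C:8](=[O:2])[O:3]C)[CH:5]1CC1`

As drawn, from left to right, this step is a 1,2-shift of a carbon group in the alkoxide adduct of an aliphatic 1,2-diketone, the migration step of the benzilic ester rearrangement.

B: Which bonds have to change?

A: C5-C7 forms and C8-C5 breaks, so the cyclopropyl group moves from C8 to C7. As drawn, O2-C8 rises to a double bond and C7-O9 drops to a single bond.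

B: That leaves several questions. How long are the two bonds at the saddle point? How far has each come? Where between reactant and product does the saddle point lie? Does C5 carry charge with it as it moves?

A: Take the lengths. The end points of the path have C8-C5 measuring 1.54 Å at the reactant end of the path and C5-C7 measuring 1.56 Å at the product end of the path. The saddle point has lengths of 2.18 Å for C5-C7 and 2.03 Å for C8-C5 at the transition state, with a single imaginary frequency of 373i cm-1.

B: And in terms of bond order?

A: By bond order is meant the Wiberg bond order in the IAO basis, by charge the IAO charge, at B3LYP-D3(BJ)/ma-def2-SVP (with p functions on hydrogen). Here C5-C7 has covered 30% of the way to its product bond order at the transition state, and C8-C5 has covered 58% of the way to its product bond order. At the transition state, C8-C5 is further along than C5-C7.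

B: Its place on the path?

A: The saddle point is central, and the path has a single stage.

B: What about the charge on the moving carbon?

A: The calculation has C5 with a charge of -0.16 e at the reactant end of the path and C5 with a charge of -0.24 e at the transition state. Its new partner shows C7 with a charge of 0.37 e at the reactant end of the path and C7 with a charge of 0.31 e at the transition state.

B: How high is the climb?

A: For the energies, unless the sentence names something else, read every energy as electronic energy at ωB97M-V/def2-TZVP on geometries from B3LYP-D3(BJ)/ma-def2-SVP (with p functions on hydrogen) in a conductor-like polarizable continuum model of water and every barrier as measured from the reactant at its lowest located minimum; the geometries were optimised in that medium too. The calculation places the saddle point at a barrier of 23.7 kcal/mol in electronic energy above the reactant at its lowest located minimum at ωB97M-V/def2-TZVP//B3LYP-D3(BJ)/ma-def2-SVP (with p functions on hydrogen) in a conductor-like polarizable continuum model of water.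

B: Where does the step end?

A: It ends with a reaction energy that comes to -6.4 kcal/mol in electronic energy between the reactant and the product, each at its lowest located minimum at ωB97M-V/def2-TZVP//B3LYP-D3(BJ)/ma-def2-SVP (with p functions on hydrogen) in a conductor-like polarizable continuum model of water.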